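`C=C[N:7]=[N+:2]=[N-:8].FC(F)[C:3]#[CH:1]`

Let me read the atoms off the drawing. The left partner is a chain of three nitrogens. N7 carries a vinyl group. N2 sits in the middle of the chain and has a formal plus charge. N8 is the open end of the chain and has a formal minus charge. It carries no group at all. The right partner is an alkyne. C3 carries the difluoromethyl group. C1 is the terminal alkyne carbon and carries a hydrogen. C1 and C3 share the triple bond. That is my inventory, and I commit to it.

Now the change as drawn: `C=C[N:7]=[N+:2]=[N-:8].FC(F)[C:3]#[CH:1]>>C=C[n:7]1[n:2][n:8][c:3](C(F)F)[cH:1]1`. The step drawn here, read from left to right, is a 1,3-dipolar cycloaddition of an azide to an alkyne.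

I read the right side next. N7 is now bonded to C1. N8 is now bonded to C3. Those are the two bonds that form. So the nitrogen with the vinyl group meets the carbon with the hydrogen, and the open nitrogen end meets the carbon with the difluoromethyl group. The vinyl group stays on N7. The difluoromethyl group stays on C3. The carbon-carbon double bond of the vinyl group is drawn alike on both sides. N2 stays between N7 and N8. The ring drawn on the right has five members. I write down the two pairs to follow: N7 with C1, and N8 with C3.

Now I need energies and bond orders. Unless the sentence names something else, read every energy as electronic energy at B3LYP-D3(BJ)/def2-SVP in the gas phase and every barrier as measured from the complex of the two partners. Charges are IAO charges and bond orders are Wiberg bond orders in the IAO basis.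

I look at N7 and C1, and at N8 and C3. 3% into the stretch of the path in which the bonds change, the electronic energy at B3LYP-D3(BJ)/def2-SVP in the gas phase stands at 12.9 kcal/mol above the complex of the two partners; N7-C1 is 2.44 Å long (bond order 0.08), N8-C3 is 2.56 Å long (0.07).

I keep N7-C1 and N8-C3 in mind. Where on the way to these two bonds does the transition state lie? The transition state lies at 32% of the stretch of the path in which the bonds change.

How high is the barrier on the way to N7-C1 and N8-C3? The calculation gives a barrier of 18.3 kcal/mol above the complex of the two partners, in electronic energy at B3LYP-D3(BJ)/def2-SVP in the gas phase. Beside it I set a barrier of 22.0 kcal/mol above the complex of the two partners, in electronic energy at ωB97M-V/def2-TZVP//B3LYP-D3(BJ)/def2-SVP in the gas phase.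

How far have N7-C1 and N8-C3 come in bond order at the transition state? At the transition state the two forming bonds stand, on average, at 22% of their change in bond order; under 40% counts as early and over 60% as late, so it is early; the per cent of the stretch measures something else, the place on the way.

I move on along the path and read N7-C1 and N8-C3 again. 52% into the stretch of the path in which the bonds change, the electronic energy at B3LYP-D3(BJ)/def2-SVP in the gas phase stands at 12.7 kcal/mol above the complex of the two partners; N7-C1 is 2.00 Å long (bond order 0.53), N8-C3 is 1.93 Å long (0.58). From the point at 52% of that stretch the energy has 82.9 kcal/mol yet to fall to the minimum at the product end of the path. The step has a -70.2 kcal/mol reaction energy between the minima at the two ends of the path, in electronic energy at B3LYP-D3(BJ)/def2-SVP in the gas phase.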